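The forecaster was given the structures of the two molecules, the bonds that change, the level and the medium, and it was given no number of the calculation. What can be read from the drawing alone? The step is `O=C1CC[N+:8](=[CH2:6])[N-:4]1.C/[CH:3]=[CH:2]/C=O>>C[C@H:3]1[N:4]2C(=O)CC[N:8]2[CH2:6][C@@H:2]1C=O`. The step drawn here, read from left to right, is a 1,3-dipolar cycloaddition of an azomethine imine to an alkene. Partner A is `[CH2:6]=[N+:8]1CCC(=O)[N-:4]1`, which bears N4, C6 and N8, and partner B is `C/[CH:3]=[CH:2]/C=O`, which bears C2 and C3.

In partner A, C6 is a methylene carbon joined by a double bond to N8, which carries the formal positive charge. N4 is bonded to N8 and carries the formal negative charge. N4 and N8 belong to a five-membered ring that also holds a carbonyl group next to N4. In partner B, C3 carries the methyl group and C2 carries the aldehyde group. Two bonds form, C6-C2 and N4-C3. C6-N8 drops to a single bond, and C2-C3 drops to a single bond. The product carries two fused five-membered rings. The transition state examined here is exo, with the aldehyde carbonyl group s-trans to the C2-C3 double bond.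

What would somebody make of this with no computer at hand? The forecaster reasoned that N4 would be the nucleophilic end of the dipole and that C3 would be the electrophilic carbon of the alkene. It expected N4-C3 to be the more developed bond at the transition state and C6-C2 to be the longer one. The forecaster thought that the acyl group would stabilise the dipole. It reasoned that the methyl group on C3 would raise the barrier and that the aldehyde group would keep the alkene activated. The forecaster guessed a figure for the free-energy barrier above the prereactive complex and a length for each forming bond. The forecaster judged that the transition state would be central.

Each of these claims needs checking. Does the path stop at an intermediate on the way? The path runs in one stage. The transition state carries a single imaginary frequency of 357i cm-1.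

How long are the forming bonds there? The optimised structure has C6-C2 measuring 2.17 Å at the transition state; the forecast of 2.30 Å for C6-C2 came out 0.13 Å too long, which counts as a hit. The other forming bond comes to N4-C3 measuring 2.16 Å; the forecast of 2.10 Å for N4-C3 came out 0.06 Å too short, which counts as a hit. What scale do those lengths have? The product supplies one, with C6-C2 measuring 1.55 Å at the product end of the path and N4-C3 measuring 1.45 Å.

Bond orders and charges come next, and the charges are IAO charges and the bond orders are of Wiberg's kind, in the IAO basis, at B3LYP-D3(BJ)/def2-SVP. How much bonding is present in the new links? The calculation has C6-C2 with a bond order of 0.38 at the transition state and N4-C3 with a bond order of 0.36. And what of the two bonds drawn double in the partners? Here the structure shows C6-N8 with a bond order of 1.38 and C2-C3 with a bond order of 1.38. Set against the whole path, C6-C2 stands at 38% of its change in bond order, and N4-C3 stands at 37% of its change in bond order. On average the two forming bonds stand at 38% of their change in bond order, with a synchronicity of 0.99 at the transition state. At the transition state, C6-C2 and N4-C3 are about equally far along. As to where the transition state stands on the path, the blind forecast that the transition state would be central does not hold: the transition state is early.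

What of the charges on the two carbons of the new carbon-carbon bond? The calculation runs from C6 with a charge of -0.22 e at the reactant end of the path to C6 with a charge of -0.14 e at the transition state. On the alkene side it runs from C2 with a charge of -0.22 e at the reactant end of the path to C2 with a charge of -0.23 e at the transition state.

Which pairing of frontier orbitals stands closer? The calculation places the HOMO of partner A at -6.2 eV at B3LYP-D3(BJ)/def2-SVP and the LUMO of partner B at -1.7 eV at B3LYP-D3(BJ)/def2-SVP. The gap from the HOMO of partner B to the LUMO of partner A at B3LYP-D3(BJ)/def2-SVP, 5.2 eV, is larger than the gap from the HOMO of partner A to the LUMO of partner B at B3LYP-D3(BJ)/def2-SVP, 4.6 eV.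

What does it cost to bring the partners into shape, and what is paid back? Energies enter here, and unless something else is named, barriers are counted from the complex of the two partners and given in free energy (low modes after Grimme, 1 M), in the gas phase, at ωB97M-V/def2-TZVP//B3LYP-D3(BJ)/def2-SVP. The electronic distortion energy of partner A at B3LYP-D3(BJ)/def2-SVP in the gas phase, 13.8 kcal/mol, is larger than that of partner B, 12.1 kcal/mol. The 13.8 kcal/mol of electronic energy to distort partner A, the 12.1 kcal/mol of electronic energy to distort partner B and the electronic interaction energy of -22.5 kcal/mol between them add up to the barrier of 3.4 kcal/mol in electronic energy above the separated molecules at B3LYP-D3(BJ)/def2-SVP in the gas phase.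

How do the two ends of the path compare? The step comes with a -25.6 kcal/mol reaction energy at ωB97M-V/def2-TZVP//B3LYP-D3(BJ)/def2-SVP in the gas phase, in free energy (low modes after Grimme, 1 M), between the minima at the two ends of the path.

One question remains: how high is the barrier itself? The calculation arrives at a barrier of 20.0 kcal/mol at ωB97M-V/def2-TZVP//B3LYP-D3(BJ)/def2-SVP in the gas phase, in free energy (low modes after Grimme, 1 M), above the complex of the two partners. The blind forecast of 22.0 kcal/mol for the barrier in free energy (low modes after Grimme, 1 M) above the complex of the two partners at ωB97M-V/def2-TZVP//B3LYP-D3(BJ)/def2-SVP in the gas phase came out 2.0 kcal/mol too high, which counts as a hit.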